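`C[Si](C)(C)C[N+:6]([C-:8](C)[CH:1]=[CH2:7])=[CH2:5]`

Question: what does exchanging the (trimethylsilyl)methyl group on N6 for a 2-fluorophenyl group do to the ring closure of these two reactants?

In both reactants, `[CH2:7]=[CH:1][C-:8](C)[N+:6](=[CH2:5])C[Si](C)(C)C` and `[CH2:7]=[CH:1][C-:8](C)[N+:6](=[CH2:5])c1ccccc1F`, N6 bears the varied group and the formal positive charge. Besides that group, N6 is bonded to two carbons: C5, a methylene end joined to N6 by a double bond, and C8, which carries a methyl group and the formal negative charge. From C8 the chain runs on through C1 to C7, a second methylene end, and C1 is joined to C7 by a double bond. In the first group, one carbon stands between N6 and the silicon. In the second, an aromatic ring is bonded directly to N6, with the fluorine on the ring carbon next to the point of attachment.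

The step of the (trimethylsilyl)methyl member is `C[Si](C)(C)C[N+:6]([C-:8](C)[CH:1]=[CH2:7])=[CH2:5]>>C[Si](C)(C)C[N:6]1[C:8](C)=[CH:1][CH2:7][CH2:5]1`, and that of the 2-fluorophenyl member is `C[C-:8]([CH:1]=[CH2:7])[N+:6](c1ccccc1F)=[CH2:5]>>C[C:8]1=[CH:1][CH2:7][CH2:5][N:6]1c1ccccc1F`. C5-C7 forms, N6-C5 drops to a single bond, C8-C1 rises to a double bond and C1-C7 drops to a single bond. The products, `C[C:8]1=[CH:1][CH2:7][CH2:5][N:6]1C[Si](C)(C)C` and `C[C:8]1=[CH:1][CH2:7][CH2:5][N:6]1c1ccccc1F`, each hold a five-membered ring. The exchange thus sits on N6, an atom next to C5, and C5 gains a bond.

What does the exchange do to the barrier? How far along the path does each transition state stand, what charges do the ends of the new bond carry there, and where does the step end?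

Energies are given in electronic energy at ωB97M-V/def2-TZVP//B3LYP-D3(BJ)/def2-SVP in the gas phase and a barrier is counted from the reactant at its lowest located minimum, unless something else is named. Turning to the exchange itself, going from the (trimethylsilyl)methyl member to the 2-fluorophenyl member lowers the barrier in electronic energy above the reactant at its lowest located minimum at ωB97M-V/def2-TZVP//B3LYP-D3(BJ)/def2-SVP in the gas phase by 1.7 kcal/mol, from 11.3 kcal/mol to 9.6 kcal/mol.

Now the saddle points. By bond order is meant the Wiberg bond order in the IAO basis, by charge the IAO charge, at B3LYP-D3(BJ)/def2-SVP. On the path from reactant to product, the transition state is early in both members. At the two ends of the new bond, the two members are about the same in the charge on C5 and the charge on C7, all at the transition state.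

The step ends at the products drawn above, and the reaction energy in electronic energy between the reactant and the product, each at its lowest located minimum at ωB97M-V/def2-TZVP//B3LYP-D3(BJ)/def2-SVP in the gas phase for the 2-fluorophenyl member, -48.0 kcal/mol, is lower than that for the (trimethylsilyl)methyl member, -43.5 kcal/mol.

Finally, a second pair of barriers stands beside the one already given: the barrier in electronic energy above the reactant at its lowest located minimum at B3LYP-D3(BJ)/def2-SVP in the gas phase for the 2-fluorophenyl member, 11.2 kcal/mol, is lower than that for the (trimethylsilyl)methyl member, 12.9 kcal/mol.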